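How high is the barrier of the step `C[C@:5]1([CH:6]=O)[CH:2]=[CH:4][CH:9]=[C:1]1c1ccc([N+](=O)[O-])cc1>>C[C:5]1=[C:1](c2ccc([N+](=O)[O-])cc2)[CH:9]=[CH:4][C@@H:2]1[CH:6]=O`, and how far does that number differ from one level of theory to another?

The new bond C6-C2 forms and the bond C6-C5 breaks, and both belong to C6, the carbon of the formyl group. In the reactant C5 is a ring carbon with four bonds to carbon: it carries the methyl group and the formyl group, and it is joined to C1 and C2 in the five-membered ring. C1 carries the nitrophenyl ring, and C2 carries one hydrogen. C5 and C2 are neighbours in the ring, so the formyl group passes to the adjacent carbon. The double bonds of the ring change places in the same step: C2-C4 drops to a single bond, C9-C1 drops to a single bond, C5-C1 rises to a double bond and C4-C9 rises to a double bond. In the product C2 carries the hydrogen and the formyl group, C5 keeps the methyl group, and the ring is still five-membered. As drawn, from left to right, this step is a [1,5]-sigmatropic shift of an acyl group around a cyclopentadiene ring.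

The saddle point and the minima on both sides were optimised at B3LYP-D3(BJ)/def2-SVP, and every other level is a single point on those optimised structures. Three questions are open. How high does the saddle point stand above the reactant? How far apart do the values from the different levels lie? What energy separates the two sides of the step?

As a convention for all that comes, the level is B3LYP-D3(BJ)/def2-SVP in the gas phase and the energies are given in electronic energy, unless something else is named; a barrier is counted from the reactant at its lowest located minimum.

The optimisation level itself yields a barrier of 15.3 kcal/mol in electronic energy above the reactant at its lowest located minimum at B3LYP-D3(BJ)/def2-SVP in the gas phase. The first of the other levels gives a barrier of 14.9 kcal/mol in electronic energy above the reactant at its lowest located minimum at B3LYP-D3(BJ)/def2-TZVP//B3LYP-D3(BJ)/def2-SVP in the gas phase. The second comes to a barrier of 11.9 kcal/mol in electronic energy above the reactant at its lowest located minimum at PBE0-D3(BJ)/def2-TZVP//B3LYP-D3(BJ)/def2-SVP in the gas phase. The third yields a barrier of 15.3 kcal/mol in electronic energy above the reactant at its lowest located minimum at ωB97M-V/def2-TZVP//B3LYP-D3(BJ)/def2-SVP in the gas phase. The fourth returns a barrier of 15.5 kcal/mol in electronic energy above the reactant at its lowest located minimum at ωB97X-D/def2-SVP//B3LYP-D3(BJ)/def2-SVP in the gas phase.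

Now the energy between the two sides of the step. Here the calculation begins with a reaction energy in electronic energy between the separate, relaxed molecules of the two sides at B3LYP-D3(BJ)/def2-SVP in the gas phase that comes to 1.4 kcal/mol. The single points then bring a reaction energy in electronic energy between the separate, relaxed molecules of the two sides at B3LYP-D3(BJ)/def2-TZVP//B3LYP-D3(BJ)/def2-SVP in the gas phase that comes to 0.5 kcal/mol. Then comes a reaction energy in electronic energy between the separate, relaxed molecules of the two sides at PBE0-D3(BJ)/def2-TZVP//B3LYP-D3(BJ)/def2-SVP in the gas phase that comes to 0.2 kcal/mol. Next stands a reaction energy in electronic energy between the separate, relaxed molecules of the two sides at ωB97M-V/def2-TZVP//B3LYP-D3(BJ)/def2-SVP in the gas phase that comes to 0.4 kcal/mol. The series closes with a reaction energy in electronic energy between the separate, relaxed molecules of the two sides at ωB97X-D/def2-SVP//B3LYP-D3(BJ)/def2-SVP in the gas phase that comes to 0.7 kcal/mol.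

Now the shifts against the level of the geometry, in the same order. Going from B3LYP-D3(BJ)/def2-SVP to B3LYP-D3(BJ)/def2-TZVP//B3LYP-D3(BJ)/def2-SVP, in electronic energy in the gas phase, moves the barrier, counted from the reactant at its lowest located minimum, by 0.4 kcal/mol, which counts as about the same. Next in line, going from B3LYP-D3(BJ)/def2-SVP to PBE0-D3(BJ)/def2-TZVP//B3LYP-D3(BJ)/def2-SVP, in electronic energy in the gas phase, lowers the barrier, counted from the reactant at its lowest located minimum, by 3.3 kcal/mol. In the same way, going from B3LYP-D3(BJ)/def2-SVP to ωB97M-V/def2-TZVP//B3LYP-D3(BJ)/def2-SVP, in electronic energy in the gas phase, moves the barrier, counted from the reactant at its lowest located minimum, by 0.0 kcal/mol, which counts as about the same. Finally, going from B3LYP-D3(BJ)/def2-SVP to ωB97X-D/def2-SVP//B3LYP-D3(BJ)/def2-SVP, in electronic energy in the gas phase, moves the barrier, counted from the reactant at its lowest located minimum, by 0.2 kcal/mol, which counts as about the same.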